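What can be read off the drawing before any energy is asked for? The reactant `[CH2:12]=[CH:9][CH2:11][O:5][c:10]1[cH:7][cH:2][cH:1][c:3](CO)c1` is a benzene ring that carries two groups: an allyloxy group on C10, through O5, and a hydroxymethyl group on C3. C7 is a ring carbon next to C10 and bears only a hydrogen. C3 is separated from C10 by one unlabelled ring carbon, and it is joined to C1, which is joined to C2, which is joined to C7. In the allyl chain O5 is bonded to C11, C11 to C9, and C9 to the terminal methylene C12. The product `[CH2:11]=[CH:9][CH2:12][C@@H:7]1[CH:2]=[CH:1][C:3](CO)=C[C:10]1=[O:5]` has the allyl group on C7 and a carbonyl group at C10. So C7-C12 forms and O5-C11 breaks. The atoms O5, C11, C9, C12, C7 and C10 make up a ring of six at the transition state, in the chair shape.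

What would one say of this from the structures alone? The forecaster reasoned that the two events belong to a single pericyclic step with no intermediate. It reasoned that the carbon-oxygen bond is the weaker and the more polarised of the two, so that its breaking should come ahead of the making of the carbon-carbon bond, but it was mistaken about the strengths: the new carbon-carbon bond in the dearomatised product is the weaker one. The forecaster judged that a forming bond still long and a breaking bond already stretched would offset each other, so that the transition state should be central. It expected the hydroxymethyl group to matter little for the reacting position. The forecaster thought that the ring's loss of its benzene character would raise the barrier above that of an open-chain allyl vinyl ether.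

Two conventions have to be known before any number can be taken in. On energies: energies are given in electronic energy at B3LYP-D3(BJ)/def2-SVP in the gas phase, unless something else is named, and a barrier is counted from the minimum at the reactant end of the path. On bonds: bond orders are Wiberg bond orders in the IAO basis.

Where do the two bonds stand at the start of the stretch, and what has been paid by then? In the calculation, at 2% of the stretch of the path in which the bonds change the electronic energy at B3LYP-D3(BJ)/def2-SVP in the gas phase is 13.2 kcal/mol above the minimum at the reactant end of the path, with C7-C12 at 2.62 Å (bond order 0.04), O5-C11 at 1.49 Å (0.88).

The next thing to know is the top of the path. The computed profile shows a barrier in electronic energy above the minimum at the reactant end of the path at B3LYP-D3(BJ)/def2-SVP in the gas phase that comes to 34.3 kcal/mol. A second level on the same geometries yields a barrier in electronic energy above the minimum at the reactant end of the path at ωB97M-V/def2-TZVP//B3LYP-D3(BJ)/def2-SVP in the gas phase that comes to 39.9 kcal/mol. On the height, the blind forecast of 32.0 kcal/mol for the barrier in electronic energy above the minimum at the reactant end of the path at B3LYP-D3(BJ)/def2-SVP in the gas phase came out 2.3 kcal/mol too low.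

Where along the stretch does that top lie? The transition state lies at 53% of the stretch of the path in which the bonds change. As to its position, the blind forecast that the transition state would be central holds: judged by how far the bond changes have come, the transition state is central.

Which bond is further along there? O5-C11 is further along than C7-C12 at the transition state. Concerning the sequence over the whole path, the blind forecast that O5-C11 would change before C7-C12 along the path holds: along the path O5-C11 changes before C7-C12.

What remains to be checked is the product side, where the contact of C12 with C7 and the separation of C11 from O5 are the things to look at. On that side, at 77% of the stretch of the path in which the bonds change the electronic energy at B3LYP-D3(BJ)/def2-SVP in the gas phase is 28.9 kcal/mol above the minimum at the reactant end of the path, with C7-C12 at 1.92 Å (bond order 0.67), O5-C11 at 2.33 Å (0.11).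

Is there any stop on the way? The blind forecast that the path would run in one stage holds: the path has a single stage.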